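In `C[C:2]([CH:7]=[CH2:4])=[CH2:3].C[CH:6]=[S:9]>>C[C:2]1=[CH:7][CH2:4][C@@H:6](C)[S:9][CH2:3]1`, a methyl group sits on C2, the inner diene carbon next to the end C3, and another methyl group sits on C6, the carbon of the carbon-sulfur double bond. As drawn, from left to right, this step is a hetero-Diels-Alder reaction of a diene with a thiocarbonyl compound.

Which atoms of the two molecules meet? The diene end C4 meets C6, and C4-C6 forms. The diene end C3 meets the sulfur S9, and C3-S9 forms.

What happens to the double bonds? C2-C3 and C4-C7 each drop to a single bond, C6-S9 drops to a single bond, and C7-C2 rises to a double bond.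

What is new in the product? It has a six-membered ring with sulfur in it. S9 now bears two carbons, and C6 is a stereocentre bearing methyl and hydrogen.

What shape does the saddle point have? The reacting atoms form a ring of six atoms, and the shape is exo, with methyl as the reference group.

Both barriers are electronic energies in the gas phase, counted from the separated molecules, on geometries from B3LYP-D3(BJ)/def2-SVP. +2.7 kcal/mol: by so much this step's barrier moves from B3LYP-D3(BJ)/def2-SVP, 5.4 kcal/mol, to B3LYP-D3(BJ)/def2-TZVP, 8.1 kcal/mol. The class's own record, 148 steps computed alike: a median move of +3.6 kcal/mol, eight of ten from +2.6 kcal/mol to +4.5 kcal/mol: this step lies inside that span. The barrier at B3LYP-D3(BJ)/def2-TZVP of a next step computed alike is estimated by its barrier at B3LYP-D3(BJ)/def2-SVP with the class's median added, give or take 1.0 kcal/mol: it held in eight of ten or more of these steps. Taken as it is, this step's barrier at B3LYP-D3(BJ)/def2-SVP misses the one at B3LYP-D3(BJ)/def2-TZVP by 2.7 kcal/mol; the sum comes to 9.0 kcal/mol with the median, 0.9 kcal/mol away: within the allowance. This step is itself among the 148 steps counted.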